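Let us start with what is drawn on the board: partner A is `CN(C)C(=O)[CH:3]=[N+:1]=[N-:5]`, which bears N1, C3 and N5, and partner B is `C[C:8]1=[CH:9]C1`, which bears C8 and C9. C3 carries a hydrogen and the carbonyl carbon of the dimethylamide group, and it is joined to N1, which is joined to the terminal N5. In the other molecule C8 and C9 share the double bond of a three-membered ring; C8 bears a methyl group and C9 a hydrogen. In the product C3-C8 is a new bond and N5-C9 is a new bond as well, so a five-membered ring closes onto the small one. C8-C9 drops to a single bond, and so does C3-N1.

What would one say from the structures alone? The forecaster reasoned that C3 is the nucleophilic end of the three-atom unit and N5 the electrophilic end. It reasoned that the carbon end normally runs ahead because of its larger orbital coefficient. The methyl group on C8 was expected to push C3-C8 out to the longer of the two distances. The two new bonds should then be close in progress, with C3-C8 expected to stay slightly ahead in bond order. The forecaster thought that the energy stored in the small ring should bring the barrier down below that of an ordinary alkene.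

Now to the saddle point itself, where the reacting atoms form a ring of five atoms, with the amide carbonyl group s-trans to the C3-N1 double bond. The optimised structure has lengths of 2.27 Å for C3-C8 and 2.36 Å for N5-C9 at the transition state. For the carbon-carbon contact, the forecast of 2.35 Å for C3-C8 is 0.08 Å longer than the calculated value and counts as a hit. The forecast of 2.25 Å for N5-C9 is 0.11 Å shorter than the calculated value and counts as a hit. The guess that C3-C8 would be the longer of the two distances, however, did not hold.

How far has each bond come? A word on terms: by bond order is meant the Wiberg bond order in the IAO basis, by charge the IAO charge, at B3LYP-D3(BJ)/def2-SVP. We find that C3-C8 has covered 30% of the way to its product bond order at the transition state, and that N5-C9 has covered 25% of the way to its product bond order. Side by side, the bond order of C3-C8 at the transition state, 0.29, and that of N5-C9, 0.25, are about the same. On the question of which bond is further, the blind forecast that C3-C8 would be further along than N5-C9 at the transition state stays open: the calculation does not settle it. As for the place between the two ends, this is an early transition state.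

What does it cost to bend each partner into this shape? Our convention for energies: what follows is electronic energy at ωB97M-V/def2-TZVP on geometries from B3LYP-D3(BJ)/def2-SVP in the gas phase wherever nothing else is named, with each barrier counted from the separated molecules. In the calculation, the electronic distortion energy of partner A at B3LYP-D3(BJ)/def2-SVP in the gas phase, 18.4 kcal/mol, is larger than that of partner B, 8.0 kcal/mol. Against this cost stands an electronic interaction energy of -15.6 kcal/mol between the two distorted partners at the transition state at B3LYP-D3(BJ)/def2-SVP in the gas phase.

How high is the climb, then? The calculation gives a barrier of 15.6 kcal/mol in electronic energy above the separated molecules at ωB97M-V/def2-TZVP//B3LYP-D3(BJ)/def2-SVP in the gas phase. The step ends with a -55.6 kcal/mol reaction energy in electronic energy between the separate, relaxed molecules of the two sides at ωB97M-V/def2-TZVP//B3LYP-D3(BJ)/def2-SVP in the gas phase. Regarding the height, the blind forecast of 10.5 kcal/mol for the barrier in electronic energy above the separated molecules at ωB97M-V/def2-TZVP//B3LYP-D3(BJ)/def2-SVP in the gas phase lies 5.1 kcal/mol under the calculated value.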